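`C[C:8]1=[C:5](c2cccc([N+](=O)[O-])c2)[CH2:3][CH:4]=[CH:9][CH2:11]1`

The ring in this case has six members, and two of them, C3 and C11, are methylene carbons with two ring carbons between them on either way round. C3 stands next to C5, which carries a phenyl ring with a nitro group at its meta position. C11 stands next to C8, which carries a methyl group. The remaining neighbours, C4 and C9, bear one hydrogen each and no substituent. The step as drawn is `C[C:8]1=[C:5](c2cccc([N+](=O)[O-])c2)[CH2:3][CH:4]=[CH:9][CH2:11]1>>C[c:8]1[c:5](-c2cccc([N+](=O)[O-])c2)[cH:3][cH:4][cH:9][cH:11]1.[H][H]`. As drawn, from left to right, this step is a loss of dihydrogen from a cyclohexa-1,4-diene to an arene.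

Three drawn bonds are at stake: H3-C3 breaks, C11-H11 breaks, and H3-H11 forms. The saddle point and the minima on both sides were optimised at B3LYP-D3(BJ)/def2-SVP, and every other level discussed here is a single point on those geometries. Two questions stay open. How high is the barrier to this loss of dihydrogen at each level, and how far does the number differ from one level to another? For what follows, the level is B3LYP-D3(BJ)/def2-SVP in the gas phase and the energies are given in electronic energy, unless something else is named; a barrier is counted from the reactant at its lowest located minimum.

The shifts come first, one level at a time. In electronic energy in the gas phase, the change from B3LYP-D3(BJ)/def2-SVP to PBE0-D3(BJ)/def2-TZVP//B3LYP-D3(BJ)/def2-SVP moves the barrier, counted from the reactant at its lowest located minimum, by 0.0 kcal/mol, which counts as about the same. The next level keeps the basis set of the optimisation and has another functional. In electronic energy in the gas phase, the change from B3LYP-D3(BJ)/def2-SVP to ωB97X-D/def2-SVP//B3LYP-D3(BJ)/def2-SVP raises the barrier, counted from the reactant at its lowest located minimum, by 5.2 kcal/mol. The last level keeps that functional and has another basis set. In electronic energy in the gas phase, the change from B3LYP-D3(BJ)/def2-SVP to ωB97X-D/6-311+G(d,p)//B3LYP-D3(BJ)/def2-SVP raises the barrier, counted from the reactant at its lowest located minimum, by 5.7 kcal/mol.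

Now the barriers themselves, in the same order of levels. The step carries a 45.3 kcal/mol barrier in electronic energy above the reactant at its lowest located minimum at B3LYP-D3(BJ)/def2-SVP in the gas phase. The calculation then gives a 45.2 kcal/mol barrier in electronic energy above the reactant at its lowest located minimum at PBE0-D3(BJ)/def2-TZVP//B3LYP-D3(BJ)/def2-SVP in the gas phase. Next comes a 50.5 kcal/mol barrier in electronic energy above the reactant at its lowest located minimum at ωB97X-D/def2-SVP//B3LYP-D3(BJ)/def2-SVP in the gas phase. The series closes with a 50.9 kcal/mol barrier in electronic energy above the reactant at its lowest located minimum at ωB97X-D/6-311+G(d,p)//B3LYP-D3(BJ)/def2-SVP in the gas phase.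

What remains is the balance between the diene on one side and the arene with dihydrogen on the other, again level by level. The step comes to a reaction energy of -1.1 kcal/mol in electronic energy between the separate, relaxed molecules of the two sides at B3LYP-D3(BJ)/def2-SVP in the gas phase. Next stands a reaction energy of 2.0 kcal/mol in electronic energy between the separate, relaxed molecules of the two sides at PBE0-D3(BJ)/def2-TZVP//B3LYP-D3(BJ)/def2-SVP in the gas phase. Then comes a reaction energy of 3.7 kcal/mol in electronic energy between the separate, relaxed molecules of the two sides at ωB97X-D/def2-SVP//B3LYP-D3(BJ)/def2-SVP in the gas phase. The last entry is a reaction energy of 2.7 kcal/mol in electronic energy between the separate, relaxed molecules of the two sides at ωB97X-D/6-311+G(d,p)//B3LYP-D3(BJ)/def2-SVP in the gas phase.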